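In `N#C[C:4]1=[C:3](C#N)[C@@H:11]2[CH2:8][CH2:7][C@H:5]1[CH:6]=[C:10]2c1c(F)c(F)c(F)c(F)c1F>>N#C[c:4]1[c:3](C#N)[cH:11][c:10](-c2c(F)c(F)c(F)c(F)c2F)[cH:6][cH:5]1.[CH2:8]=[CH2:7]`, which bonds have to be made and broken, between which labelled atoms, and what barrier does the step carry in the calculation? As drawn, from left to right, this step is a retro-Diels-Alder loss of an alkene from a bicyclooctadiene to an arene.

C11-C8 and C5-C7 have to break: these two bonds tie the saturated bridge to the rest of the molecule. No bond forms between atoms that are unbonded in the reactant, and the other seven changes are changes of order between atoms already joined.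

The reactant has two bridgehead carbons, C5 and C11, each bearing one hydrogen, and three bridges of two carbons each join them. One bridge is the double bond C3-C4, with one cyano group on each of its carbons; C4 is bonded to C5, and C3 to C11. Another is the double bond C6-C10: C6 bears a hydrogen and is bonded to C5, while C10 bears the pentafluorophenyl ring and is bonded to C11. The remaining bridge is a pair of methylene groups, C7 on C5 and C8 on C11.

C7-C8 rises to a double bond, and this pair of carbons leaves as ethene. C11-C3, C11-C10, C4-C5 and C5-C6, single as drawn in the reactant, gain double-bond character. C3-C4 and C6-C10, double as drawn, become bonds of the new arene ring. That ring is the six-membered ring of C3, C4, C5, C6, C10 and C11; it carries the two cyano groups on adjacent carbons and the pentafluorophenyl ring across from C4.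

Electronic energies in the gas phase, barriers from the reactant at its lowest located minimum; both levels on geometries from B3LYP-D3(BJ)/def2-SVP. At B3LYP/def2-SVP this step's barrier is 32.9 kcal/mol, at B3LYP-D3(BJ)/def2-SVP 31.4 kcal/mol: a move by -1.5 kcal/mol. Its class, 78 steps computed alike, has a median of -1.0 kcal/mol for that change, with eight of ten from -1.5 kcal/mol to -0.8 kcal/mol: this step lies at the lower edge of that span. A next step of this class computed alike: its barrier at B3LYP/def2-SVP plus the class's median, give or take 0.5 kcal/mol, is what to expect at B3LYP-D3(BJ)/def2-SVP: it held in eight of ten or more of these steps. For this step the sum is 31.9 kcal/mol and the barrier at B3LYP-D3(BJ)/def2-SVP 31.4 kcal/mol: 0.5 kcal/mol apart, within the allowance.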